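`C/[CH:1]=[CH:3]/[CH:9]=[CH2:7].COC[CH:6]=[S:8]`

We start at the whiteboard with the ring of six reacting atoms, C1, C3, C9, C7, C6 and S8, and we write out the whole step: `C/[CH:1]=[CH:3]/[CH:9]=[CH2:7].COC[CH:6]=[S:8]>>COC[C@@H:6]1[CH2:7][CH:9]=[CH:3][C@@H:1](C)[S:8]1`. As drawn, from left to right, this step is a hetero-Diels-Alder reaction of a diene with a thiocarbonyl compound. C1 carries the methyl group and C6 carries the methoxymethyl group. Two new bonds close the ring, C7-C6 and C1-S8. C9-C3 rises to a double bond, C7-C9 and C3-C1 drop to single bonds, and C6-S8 drops to a single bond. The saddle point we study is the exo one, with methoxymethyl as the reference group.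

Now we ask the plain questions. How high is this saddle point? Which number do we mean when we say "the barrier"? From where do we count it?

We fix our convention: unless something else is named, an energy here is an electronic energy at ωB97M-V/def2-TZVP on geometries from B3LYP-D3(BJ)/def2-SVP in the gas phase and a barrier is counted from the separated molecules. On this convention the calculation finds a barrier that comes to 8.6 kcal/mol above the separated molecules, in electronic energy at ωB97M-V/def2-TZVP//B3LYP-D3(BJ)/def2-SVP in the gas phase.

Let us walk along the kinds of energy for this same saddle point. With zero-point energy included, we arrive at a barrier that comes to 10.4 kcal/mol above the separated molecules, in electronic energy with zero-point energy at ωB97M-V/def2-TZVP//B3LYP-D3(BJ)/def2-SVP in the gas phase. Enthalpy is the next rung, and there we write down a barrier that comes to 9.7 kcal/mol above the separated molecules, in enthalpy at ωB97M-V/def2-TZVP//B3LYP-D3(BJ)/def2-SVP in the gas phase. Free energy comes next, where the computed value is a barrier that comes to 23.1 kcal/mol above the separated molecules, in free energy (harmonic, 1 atm) at ωB97M-V/def2-TZVP//B3LYP-D3(BJ)/def2-SVP in the gas phase.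

The treatment of low modes after Grimme gives each vibration an entropy between that of a harmonic oscillator and that of a free rotor, the softer the vibration the closer to the rotor, while zero-point energy and enthalpy stay harmonic. With that treatment we reach a barrier that comes to 23.8 kcal/mol above the separated molecules, in free energy (low modes after Grimme, 1 atm) at ωB97M-V/def2-TZVP//B3LYP-D3(BJ)/def2-SVP in the gas phase.

Now we turn to the standard state. The harmonic treatment there gives a barrier that comes to 21.2 kcal/mol above the separated molecules, in free energy (harmonic, 1 M) at ωB97M-V/def2-TZVP//B3LYP-D3(BJ)/def2-SVP in the gas phase. Its partner with the softened vibrations is a barrier that comes to 21.9 kcal/mol above the separated molecules, in free energy (low modes after Grimme, 1 M) at ωB97M-V/def2-TZVP//B3LYP-D3(BJ)/def2-SVP in the gas phase.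

So far our zero has been the two molecules apart. But the two partners also form a complex, and we can take that as a second zero. This new zero gives a barrier that comes to 7.9 kcal/mol above the complex of the two partners, in electronic energy at ωB97M-V/def2-TZVP//B3LYP-D3(BJ)/def2-SVP in the gas phase. The free-energy rungs start again from here with a barrier that comes to 10.5 kcal/mol above the complex of the two partners, in free energy (low modes after Grimme, 1 atm) at ωB97M-V/def2-TZVP//B3LYP-D3(BJ)/def2-SVP in the gas phase. Beside it we put a barrier that comes to 10.5 kcal/mol above the complex of the two partners, in free energy (low modes after Grimme, 1 M) at ωB97M-V/def2-TZVP//B3LYP-D3(BJ)/def2-SVP in the gas phase.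

How far apart do the two zeros lie? Counted from the complex of the two partners the barrier in electronic energy at B3LYP-D3(BJ)/def2-SVP in the gas phase is 2.8 kcal/mol higher than counted from the separated molecules. The depth of the complex is no sharp number here: in a double-zeta basis close partners borrow each other's basis functions, and that lowers both the complex and the transition state by a few kcal/mol against the separated molecules.

Where does the step lead? The path ends with a reaction energy that comes to -35.9 kcal/mol between the minima at the two ends of the path, in electronic energy at B3LYP-D3(BJ)/def2-SVP in the gas phase. The step has a reaction energy that comes to -41.5 kcal/mol between the minima at the two ends of the path, in electronic energy at ωB97M-V/def2-TZVP//B3LYP-D3(BJ)/def2-SVP in the gas phase.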